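Let us start with what the drawing gives us. The reactant is `[H]/N=C/[CH2:9][O:1][CH2:8][CH2:7]C`. On one side of O1 sits C9, a methylene carbon that carries H9 and is joined to the carbon of an imine group. On the other side of O1 hangs a propyl chain: C8 is bonded to the oxygen, C7 comes next, and a methyl group closes the chain. The products are `[H]/N=C/[CH-:9][O+:1]=[CH2:8]` and ethane, `C[CH3:7]`. In the oxygen-bearing fragment C9 is drawn with a negative formal charge and O1 with a positive one.

Which bonds have to change? C9-H9 breaks, C8-C7 breaks, and C7-H9 forms. C8-O1 rises to a double bond in the drawing. If we trace H9, C9, O1, C8 and C7 on the board, we get a ring of five atoms, and that is the shape of the transition state.

Before we look at any number, here is what a forecaster said who saw the structures alone. The forecaster reasoned that separating charge in the oxygen fragment should be costly, so that the products should lie high and the barrier should exceed that of ordinary pericyclic steps. From the same argument it expected a late transition state. The forecaster thought that C8-C7 was the weakest bond involved and should stretch ahead of the others. It reasoned that H9 would move only once that carbon-carbon cleavage had gone a long way, so that C7-H9 would come afterwards. The forecaster concluded that the path would run in two stages, cleavage and then hydrogen transfer.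

Now we walk along the path, and we need conventions. For the energies, unless something else is named, an energy here is an electronic energy at B3LYP-D3(BJ)/def2-SVP in the gas phase, and a barrier is counted from the minimum at the reactant end of the path. For the bonds, charges are IAO charges and bond orders are Wiberg bond orders in the IAO basis.

We stop where H9 sits between its two carbons and look at all three changing bonds at once: at 50% of the stretch of the path in which the bonds change the electronic energy at B3LYP-D3(BJ)/def2-SVP in the gas phase is 81.8 kcal/mol above the minimum at the reactant end of the path, with C7-H9 at 1.37 Å (bond order 0.47), C9-H9 at 1.45 Å (0.44), C8-C7 at 2.22 Å (0.44). Where is the top of the hill? The calculation says that the transition state comes at 52% of the stretch of the path in which the bonds change. On the position: the blind forecast that the transition state would be late does not hold: judged by how far the bond changes have come, the transition state is central.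

How do the three bonds compare there? The calculation finds that C8-C7 and C9-H9 are about equally far along at the transition state, and that C9-H9 and C7-H9 are about equally far along at the transition state. On the sequence: the blind forecast that C8-C7 would change before C7-H9 along the path has the numbers leaning in its favour: the bond orders put C8-C7 slightly ahead, though the lead is not large enough on every measure for a firm call. On the shape of the path: the forecast that the path would run in two stages does not hold: the path has a single stage.

How high is the hill? The calculation gives an 82.0 kcal/mol barrier in electronic energy above the minimum at the reactant end of the path at B3LYP-D3(BJ)/def2-SVP in the gas phase. With the second functional on the same geometries it gives an 89.0 kcal/mol barrier in electronic energy above the minimum at the reactant end of the path at ωB97M-V/def2-TZVP//B3LYP-D3(BJ)/def2-SVP in the gas phase. On the height: the blind forecast of 75.0 kcal/mol for the barrier in electronic energy above the minimum at the reactant end of the path at B3LYP-D3(BJ)/def2-SVP in the gas phase came out 7.0 kcal/mol too low.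

What remains is the far end of the stretch. There we look at whether ethane has its new hydrogen, at how distant H9 is from C9, and at the gap between C8 and C7: at 97% of the stretch of the path in which the bonds change the electronic energy at B3LYP-D3(BJ)/def2-SVP in the gas phase is 63.4 kcal/mol above the minimum at the reactant end of the path, with C7-H9 at 1.10 Å (bond order 0.90), C9-H9 at 1.96 Å (0.05), C8-C7 at 2.55 Å (0.06).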